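The groups around the reacting atoms can be read directly from the drawn step, `CC(N)([C:6](N)=[O:3])[CH:5](C)[CH2:7][OH:2]>>CC1(N)[C:6](N)([OH:3])[CH:5]1C.[O:2]=[CH2:7]`. C6 is an amide carbon: it bears an amino group and the doubly bonded O3. Its neighbour is a fully substituted carbon that carries a methyl group and a second amino group, and that same carbon is joined to C5. C5 carries one hydrogen, a methyl group and the methylene carbon C7. C7 carries the hydroxyl group made up of O2 and H2. The drawn structures then fix what must change. Two bonds form, C5-C6 and O3-H2, and two break, C5-C7 and O2-H2. C7-O2 rises to a double bond and C6-O3 drops to a single bond. The products are `C[CH:5]1C(C)(N)[C:6]1(N)[OH:3]`, in which C5, C6 and the carbon with the methyl and amino groups make up a three-membered ring, and formaldehyde, `[CH2:7]=[O:2]`. No bond to that third ring carbon changes. C6 ends up with its amino group and a hydroxyl group made up of O3 and the former H2, while C5 keeps its hydrogen and its methyl group. At the transition state the reacting atoms form a ring of six atoms.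

The forecaster reasoned that the amide carbon C6 would accept a new bond poorly, since its amino group should donate into it. It reasoned that the new three-membered ring would store energy. The forecaster argued that the new carbonyl group and the new oxygen-hydrogen bond would fail to repay what would be lost. A step of this kind was thought to have a late transition state with much of the character of the product. The forecaster reasoned that a fully substituted carbon next to C5 and a weak acceptor at C6 would make the barrier hard to pass. The forecaster pictured the heavy atoms moving ahead of the hydrogen. It reasoned that stretching C5-C7 and starting C5-C6 should build negative character on O3. The alcohol oxygen was thought to give up H2 only after that. The forecaster concluded that C5-C7 would change earlier than O3-H2, and that the path would run in two stages, a reorganisation of the carbon skeleton and then the transfer of H2.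

What follows is electronic energy at B3LYP-D3(BJ)/def2-SVP in the gas phase wherever nothing else is named, with each barrier counted from the minimum at the reactant end of the path. Bond orders are Wiberg bond orders in the IAO basis and charges are IAO charges. Along the path, the atoms to watch are H2, on its way from O2 to O3, and C5, the carbon that exchanges C7 for C6. In the calculation, at 49% of the stretch of the path in which the bonds change the electronic energy at B3LYP-D3(BJ)/def2-SVP in the gas phase is 59.0 kcal/mol above the minimum at the reactant end of the path, with C5-C6 at 2.11 Å (bond order 0.19), O3-H2 at 1.19 Å (0.42), C5-C7 at 2.19 Å (0.61), O2-H2 at 1.22 Å (0.44).

Where on the path does the transition state lie? The transition state comes at 65% of the stretch of the path in which the bonds change. On the position of the saddle point, the blind forecast that the transition state would be late holds: judged by how far the bond changes have come, the transition state is late. How high is the top of the climb? The climb comes out as a barrier of 64.3 kcal/mol in electronic energy above the minimum at the reactant end of the path at B3LYP-D3(BJ)/def2-SVP in the gas phase. Beside it stands a barrier of 69.5 kcal/mol in electronic energy above the minimum at the reactant end of the path at ωB97M-V/def2-TZVP//B3LYP-D3(BJ)/def2-SVP in the gas phase. The blind forecast of 52.0 kcal/mol for the barrier in electronic energy above the minimum at the reactant end of the path at B3LYP-D3(BJ)/def2-SVP in the gas phase was 12.3 kcal/mol too low.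

Do the four bonds that form and break change together or one after the other? O3-H2 reaches half of its change at 49% of the stretch of the path in which the bonds change, and O2-H2 reaches half of its change at 49% of that stretch. C5-C7 reaches half of its change at 54% of that stretch, and C5-C6 reaches half of its change at 66% of that stretch. O3-H2 is further along than C5-C6 at the transition state. The guess that the heavy atoms would move ahead of the hydrogen does not hold for C5-C6. Concerning the sequence of C5-C7 and O3-H2, the blind forecast that C5-C7 would change before O3-H2 along the path stays open: the calculation does not settle it. The forecast that the path would run in two stages does not hold: the path has a single stage.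

In the calculation the same four bonds can be read again on the far side of the saddle point. At 75% of the stretch of the path in which the bonds change the electronic energy at B3LYP-D3(BJ)/def2-SVP in the gas phase is 63.1 kcal/mol above the minimum at the reactant end of the path, with C5-C6 at 1.81 Å (bond order 0.59), O3-H2 at 0.99 Å (0.73), C5-C7 at 2.41 Å (0.20), O2-H2 at 1.61 Å (0.13). At 75% of that stretch the path is not yet at its end: the energy there lies 12.5 kcal/mol above the minimum at the product end of the path. The step carries a reaction energy of 50.6 kcal/mol in electronic energy between the minima at the two ends of the path at B3LYP-D3(BJ)/def2-SVP in the gas phase.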